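Two groups sit on a single ring carbon in the reactant, `CCC[C@@:7]1([C:4](C)=O)[CH:6]=[CH:8][CH:5]=[CH:1]1`: C7 carries a propyl group and an acetyl group, the latter attached through its carbonyl carbon, C4. The product is `CCC[C:7]1=[CH:1][CH:5]=[CH:8][C@H:6]1[C:4](C)=O`, in which the acetyl group stands on C6 and the propyl group stays on C7. As drawn, from left to right, this step is a [1,5]-sigmatropic shift of an acyl group around a cyclopentadiene ring.

Read around the reactant, the five-membered ring runs C7, C6, C8, C5, C1 and back to C7. C7 is its one saturated carbon and bears no hydrogen. C6 and C1, its two neighbours in the ring, each bear one hydrogen, as do C8 and C5. The double bonds of the reactant lie between C6 and C8 and between C5 and C1, so a diene unit spans the four ring carbons other than C7. The acetyl group keeps its methyl group and its carbonyl oxygen on both sides of the arrow, and C4 is the one atom of that group whose ring partner changes. The propyl group stays attached to C7 on both sides of the arrow, and its bond to the ring stands among none of those that change. On the product side, C7 is a doubly bonded ring carbon with the propyl group as its substituent, and C6 is the saturated ring carbon, carrying the acetyl group and its one hydrogen.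

Bond by bond, the account of the step is short. C4-C7 breaks and C4-C6 forms, so C4 passes from one ring carbon to the adjacent one. Within the ring, C7-C1 rises to a double bond and C8-C5 rises to a double bond, while C6-C8 drops to a single bond and C5-C1 drops to a single bond. The product therefore again holds a diene unit in the ring, now with its double bonds between C7 and C1 and between C8 and C5. The drawings fix the two ends of the path; the position of the saddle point between them comes from the calculation.

How far a bond has come means the share that it has made of its change in Wiberg bond order between the path's two ends; energies are electronic, at B3LYP-D3(BJ)/def2-SVP, in the gas phase, counted from the minimum at the reactant end of the path. This step's barrier is 17.6 kcal/mol and its reaction energy -4.9 kcal/mol. The saddle point has C4-C6 at 1.92 Å (bond order 0.42) and C4-C7 at 1.92 Å (bond order 0.42). 49%: so far, on the mean, the two forming and breaking bonds have come at the saddle point; over 97 steps of the class, computed alike, the median is 50%, and the middle eight tenths run from 48% to 52%: this step lies at the lower edge of that span, within a point of its end. Up to a reaction energy of -1.7 kcal/mol, their median, these steps make up the half with the lower reaction energies, with saddle points at a median of 49%; the other half at 50%: within a point of each other: in this class the two halves do not part; this step is of the half with the lower reaction energies. Three classes computed alike, in the order of their median reaction energies, each with that median and with the median of how far the bonds have come at its saddle points: an oxidation of a sulfide or thiophene at sulfur by a peracid, 74 steps: -41.7 kcal/mol, 26%; a 1,3-dipolar cycloaddition of a nitrone to an alkene, 397 steps: -20.2 kcal/mol, 39%; this step's class, 97 steps: -1.7 kcal/mol, 50%. Eight of ten or more of the steps of this step's class keep within 2 points of its median; allow for as much on a next step of the class. At the more reliable ωB97M-V/def2-TZVP the median reaction energy for the oxidation of a sulfide or thiophene at sulfur by a peracid would be about -52 kcal/mol in place of -41.7 kcal/mol.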